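A: On seeing `COCCC=O` fall apart into `C=O`, `C=CC=O` and `[H][H]`, the forecaster thought of a six-centre fragmentation of the pericyclic kind.

B: Let us read the atoms before the reasoning. What does the drawing require?

A: Here is the labelled reaction: `O=C[CH2:8][CH2:7][O:5][CH3:4]>>[O:5]=[CH2:4].O=C[CH:8]=[CH2:7].[H][H]`. H4 sits on the methyl carbon C4 of the ether. H8 sits on C8, the carbon next to the aldehyde group. C4-H4 breaks, C8-H8 breaks and O5-C7 breaks, while H4-H8 forms. C4-O5 rises to a double bond and C7-C8 rises to a double bond.

B: And the ring runs through H4, C4, O5, C7, C8 and H8, six atoms. What did the forecaster make of the cost?

A: The forecaster reasoned that six electrons in that cycle should make the step allowed by symmetry. It reasoned that the step would still be costly, since three sigma bonds would be given up in one motion. In return the forecaster expected only the dihydrogen bond and two pi bonds.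

B: Any help from the substituents?

A: The forecaster thought the aldehyde group on C8 would help a little, since the new double bond would be conjugated with it. It reasoned that the lone pair on O5 should assist the loss of H4 from C4. The forecaster expected the barrier to lie above typical retro-ene values.

B: And the geometry?

A: The forecaster expected the two hydrogens to be largely joined at the saddle point. It reasoned that the bonds from carbon to hydrogen would be substantially stretched there. The forecaster judged the pi bonds and the ether cleavage still incomplete, and it concluded that the transition state would be central.

B: Then to the calculation. Where do the four forming and breaking bonds stand at the saddle point?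

A: The optimised structure shows 0.91 Å for H4-H8 and 1.52 Å for C8-H8 and 2.05 Å for O5-C7 and 1.50 Å for C4-H4 at the transition state. For scale, the calculation gives a C8-H8 distance of 1.10 Å at the reactant end of the path and a C4-H4 distance of 1.11 Å.

B: And the ether bond, and free dihydrogen?

A: The calculation gives an O5-C7 distance of 1.41 Å. On the other side it gives an H4-H8 distance of 0.76 Å at the product end of the path.

B: Lengths are one measure. How far have the bonds changed electronically?

A: A convention comes with that question: charges are IAO charges and bond orders are Wiberg bond orders in the IAO basis, at B3LYP-D3(BJ)/def2-SVP. By that measure the four forming and breaking bonds have made 62% of their change in bond order on average at the transition state. For the three breaking bonds, at the transition state, C8-H8, O5-C7 and C4-H4 are about equally far along.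

B: What of the new bond between the hydrogens?

A: The calculation gives an H4-H8 bond order of 0.52 at the transition state, and H4-H8 stands at 53% of its change in bond order.

B: Do the nascent double bonds show anything yet?

A: The calculation gives a C7-C8 bond order of 1.47 and a C4-O5 bond order of 1.53.

B: Is there any staging along the path?

A: According to the calculation, along the path the bonds change in one stage. Also, along the path C8-H8 and C4-H4 change together.

B: Now the energy. How is it counted?

A: The convention is this: barriers are counted from the minimum at the reactant end of the path; unless something else is named they are given in electronic energy, in the gas phase, at ωB97M-V/def2-TZVP//B3LYP-D3(BJ)/def2-SVP. The calculation gives a barrier of 78.5 kcal/mol in electronic energy above the minimum at the reactant end of the path at ωB97M-V/def2-TZVP//B3LYP-D3(BJ)/def2-SVP in the gas phase.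

B: And the balance from end to end?

A: The calculation gives a reaction energy of 41.2 kcal/mol in electronic energy between the minima at the two ends of the path at ωB97M-V/def2-TZVP//B3LYP-D3(BJ)/def2-SVP in the gas phase.

B: Then take the guesses one by one. The height?

A: On the height, the blind forecast of 62.0 kcal/mol for the barrier in electronic energy above the minimum at the reactant end of the path at ωB97M-V/def2-TZVP//B3LYP-D3(BJ)/def2-SVP in the gas phase came out 16.5 kcal/mol too low.

B: The distance between the two hydrogens?

A: There the blind forecast of 1.00 Å for H4-H8 at the transition state came out 0.09 Å too long, which counts as a hit.

B: The bond from C8 to its hydrogen?

A: There the forecast of 1.45 Å for C8-H8 came out 0.07 Å too short, which counts as a hit.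

B: And the place of the saddle point on the path?

A: On that, the blind forecast that the transition state would be central does not hold: the transition state is late.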